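Two molecules, one ring to close. The forecaster thought at once of a dipole adding across a double bond of a cumulated chain. I start where it started, with the drawings. Partner A is `C[N:9]=[N+:7]=[N-:2]`, which bears N2, N7 and N9, and partner B is `C=[C:4]=[C:1]=N`, which bears C1 and C4. The product is `[H]/N=[C:1]1/[C:4](=C)[N:2]=[N:7][N:9]1C`, a ring of five atoms. Two new bonds are needed. C4-N2 forms. N9-C1 forms. N9 bears the methyl group. C1 bears the imine nitrogen, and C4 bears the methylene end. That much I can read off.

Now the forecast. The forecaster reasoned that C1 should be the electrophilic carbon, since it pictured the imine nitrogen drawing density away from it. It thought that N9 would be the nucleophilic end of the three-nitrogen chain, and it thought that N2 would be the weaker nucleophile. The forecaster concluded that N9 would reach for C1 as the matched pair. It expected N9-C1 to be the shorter contact at the saddle point, and it expected C4-N2 to be the longer one. The forecaster judged that C4 would be the less polarized carbon.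

On the height, the forecaster argued that cumulated double bonds should be reactive partners for this kind of addition. It expected a climb below that of a plain alkene, and it expected the start from the complex to add something to the climb. On the look of the saddle point, the forecaster reasoned that both new bonds would still be long and that the nitrogen chain would be only partly bent. Its guess was that the transition state would be early.

I take the geometry before anything else. For the bond to the terminal nitrogen, the calculation gives a C4-N2 distance of 2.03 Å at the transition state. On this length: the forecast of 2.42 Å for C4-N2 came out 0.39 Å too long. I commit to that and move to the other contact. There the calculation gives an N9-C1 distance of 2.51 Å. On this length: the forecast of 2.05 Å for N9-C1 came out 0.46 Å too short. For the sequence on the way to the ring, along the path N9-C1 lags behind C4-N2.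

How far have the bonds come? I need a convention here: the charges are IAO charges and the bond orders are of Wiberg's kind, in the IAO basis, at B3LYP-D3(BJ)/def2-SVP. With it, C4-N2 has made 33% of its change in bond order at the transition state, and N9-C1 has made 14% of its change in bond order. In the calculation, on average the two forming bonds stand at 24% of their change in bond order. On the place of the saddle point: the blind forecast that the transition state would be early holds: the saddle point is early.

Which way does charge move between the two? The calculation finds that partner A has taken up 0.16 e of charge at the transition state. I note it and go on.

Now the energies. A convention again: energies are given in electronic energy at ωB97M-V/def2-TZVP//B3LYP-D3(BJ)/def2-SVP in the gas phase, unless something else is named, and a barrier is counted from the complex of the two partners. What does bending each molecule cost? According to the calculation, the 19.5 kcal/mol of electronic energy to distort partner A, the 9.6 kcal/mol of electronic energy to distort partner B and the electronic interaction energy of -13.8 kcal/mol between them add up to the barrier of 15.3 kcal/mol in electronic energy above the separated molecules at B3LYP-D3(BJ)/def2-SVP in the gas phase. I note that and turn to the climb that was asked about. For it the calculation gives a barrier of 25.3 kcal/mol in electronic energy above the complex of the two partners at ωB97M-V/def2-TZVP//B3LYP-D3(BJ)/def2-SVP in the gas phase. On the height: the blind forecast of 17.0 kcal/mol for the barrier in electronic energy above the complex of the two partners at ωB97M-V/def2-TZVP//B3LYP-D3(BJ)/def2-SVP in the gas phase came out 8.3 kcal/mol too low.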